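The propanoyl member: `CCC(=O)[C:3]1=[CH:1][O:6][C:7]1(C)C>>CCC(=O)[C:3]([CH:1]=[O:6])=[C:7](C)C`. The 4-bromophenyl member: `C[C:7]1(C)[O:6][CH:1]=[C:3]1c1ccc(Br)cc1>>C[C:7](C)=[C:3](c1ccc(Br)cc1)[CH:1]=[O:6]`. The two reactions shown share their class: either one, taken from left to right as drawn, is a four-electron ring opening of a 2H-oxete.

Each left-hand side holds one four-membered ring of three carbons and one oxygen, and one of those ring carbons carries two methyl groups. In the labels, the ring runs from C1 to C3, on to C7, on to O6 and back to C1. C1 and C3 share the ring's double bond, C1 bears one hydrogen, and O6 bridges C1 and C7. Each right-hand side has no oxete ring: in its place is an open chain that holds an aldehyde group, made up of C1 and O6, and a carbon-carbon double bond between C3 and C7. In both reactions the O6-C7 bond breaks, O6-C1 rises to a double bond, C3-C7 rises to a double bond, and C1-C3 drops to a single bond. The one group that is changed stands on C3 on both sides of each reaction. In the propanoyl member, C3 carries a propanoyl group, joined through its carbonyl carbon. In the 4-bromophenyl member, C3 carries a 4-bromophenyl group, joined through the benzene ring carbon para to the bromine. The changed group therefore sits directly on an atom whose bonds change.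

Either member's reaction energy is a difference between the reactant and the product, each at its lowest located minimum: right-hand side less left-hand side; the structures of reactants and products were optimised once, at B3LYP-D3(BJ)/def2-SVP, and both levels use them; which member has the lower, that is the more negative, reaction energy is said only for differences above 1.0 kcal/mol; what is compared throughout is the electronic reaction energy in the gas phase. Taken at B3LYP/def2-SVP, the reaction energy is -15.0 kcal/mol in the propanoyl member's case and -17.8 kcal/mol in the 4-bromophenyl member's; the difference comes to 2.8 kcal/mol, and the lower value belongs to the 4-bromophenyl member. At B3LYP-D3(BJ)/def2-SVP the propanoyl member shows a reaction energy of -16.0 kcal/mol, the 4-bromophenyl member one of -18.9 kcal/mol: a difference of 2.9 kcal/mol, and the 4-bromophenyl member lies lower. The difference, the 4-bromophenyl member's reaction energy less the propanoyl member's, is itself a reaction energy: that of a formal exchange, the 4-bromophenyl member's reaction run forwards and the propanoyl member's run backwards. Putting B3LYP-D3(BJ)/def2-SVP in place of B3LYP/def2-SVP shifts the propanoyl member's reaction energy by -1.0 kcal/mol and the 4-bromophenyl member's by -1.1 kcal/mol; the difference was -2.8 kcal/mol and becomes -2.9 kcal/mol: a change of 0.1 kcal/mol. In this class, where 368 pairs of 264 reactions are counted, signs aside, the median is 0.6 kcal/mol for a reaction energy's shift and 0.3 kcal/mol for a difference's change, and 0.6 kcal/mol bounds the change in eight pairs out of ten; 310 pairs can be ranked at B3LYP/def2-SVP, and at B3LYP-D3(BJ)/def2-SVP the ranking is unchanged in 297, reversed in none and lost, as too close, in 13; this pair was itself counted. Looking ahead to the next pair of this class, no correction is applied: the difference at B3LYP/def2-SVP is taken over at B3LYP-D3(BJ)/def2-SVP, and eight times out of ten that misses by 0.6 kcal/mol or less; the lower member stays the lower in 297 of 310 pairs that can be ranked; single reaction energies are shifted at least twice as much, 0.6 kcal/mol against 0.3 kcal/mol in the median; the 0.6 kcal/mol reflects how the differences scatter, not how accurate either level is. This pair: a change of 0.1 kcal/mol in the difference, within the 0.6 kcal/mol that covers eight pairs in ten; at B3LYP/def2-SVP as at B3LYP-D3(BJ)/def2-SVP, the lower reaction energy belongs to the 4-bromophenyl member.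

How often such an estimate holds was counted on some computed cases of the class; for further cases it may hold less often.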